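Question: for the rearrangement `[H]/N=C(\C)[CH:9](C)[N+:7]#[C-:2]>>[H]/N=C(\C)[CH:9](C)[C:2]#[N:7]`, how far does the computed barrier differ from one level of theory to another when the geometries stay the same?

Answer. Two bonds carry the whole event. C9-N7 breaks, and C9-C2 forms. In the reactant `[H]/N=C(\C)[CH:9](C)[N+:7]#[C-:2]` the carbon C9 holds a methyl group, the imine carbon and the nitrogen N7 of the isocyano group, whose terminal carbon C2 bears the formal negative charge while N7 bears the positive one. In the product `[H]/N=C(\C)[CH:9](C)[C:2]#[N:7]` the same two-atom unit is attached through its other end, and the formal charges are gone. The imine part and both methyl groups are drawn the same on both sides of the arrow. Nothing else in the molecule has to change its connections, so the step is a migration of C9 from one atom of the unit to its neighbour.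

The saddle point and the minima on both sides of it were optimised at B3LYP-D3(BJ)/def2-SVP in the gas phase; the other two levels are single points on those geometries. As a convention for what comes next, energies are given in electronic energy at B3LYP-D3(BJ)/def2-SVP in the gas phase, unless something else is named, and a barrier is counted from the minimum at the reactant end of the path.

What does leaving out the dispersion term do to the barrier, and what does going to the second functional with its own basis set do? Taking the closer relative of the geometry's own level as the opening case, in electronic energy in the gas phase, the change from B3LYP-D3(BJ)/def2-SVP to B3LYP/def2-SVP//B3LYP-D3(BJ)/def2-SVP moves the barrier, counted from the minimum at the reactant end of the path, by 0.2 kcal/mol, which counts as about the same. For the remaining level, in electronic energy in the gas phase, the change from B3LYP-D3(BJ)/def2-SVP to ωB97M-V/def2-TZVP//B3LYP-D3(BJ)/def2-SVP lowers the barrier, counted from the minimum at the reactant end of the path, by 4.6 kcal/mol.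

How high, then, is the barrier itself at each of the three? In the calculation, on the geometries optimised at B3LYP-D3(BJ)/def2-SVP, the saddle point's and those of the minima on both sides, the barrier in electronic energy above the minimum at the reactant end of the path in the gas phase comes to 44.6 kcal/mol at B3LYP-D3(BJ)/def2-SVP, 44.8 kcal/mol at B3LYP/def2-SVP and 40.0 kcal/mol at ωB97M-V/def2-TZVP.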